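At the reactant end of the path, before any bond has started to change, two molecules stand apart and no bond joins them. The reaction as drawn, with labels on the reacting atoms, is `COc1ccc([C:7]#[N+:1][CH2-:8])cc1.CC(=O)[C:5]#[CH:3]>>COc1ccc([C:7]2=[N:1][CH2:8][CH:3]=[C:5]2C(C)=O)cc1`. The step drawn here, read from left to right, is a 1,3-dipolar cycloaddition of a nitrile ylide to an alkyne.

The nitrile ylide carries three reacting atoms in a row: C7, N1 and C8. As drawn, C7 is joined to N1 by a triple bond, and N1 is joined to C8 by a single bond. N1 bears the formal positive charge and C8 the formal negative charge. C8 is a methylene end with two hydrogens and no other substituent. C7 holds no hydrogen; it bears a benzene ring, and that ring carries a methoxy group at the position opposite C7. The alkyne has its triple bond between C5 and C3. C3 is the terminal carbon and bears one hydrogen. C5 bears an acetyl group, whose carbonyl carbon is bonded directly to C5 and carries a methyl group and an oxygen.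

Two new bonds join the molecules. C7-C5 forms between the aryl-bearing end of the ylide and the acetyl-bearing carbon of the alkyne. C8-C3 forms between the methylene end of the ylide and the terminal carbon of the alkyne. No bond breaks outright in the drawing. C5-C3 is drawn triple in the alkyne and double in the product. The link between C7 and N1 is drawn triple in the ylide and double in the product, and the formal charges on N1 and C8 are gone. C8-N1 is drawn single on both sides.

The product is a neutral five-membered ring holding one nitrogen. Its atoms run C7, N1, C8, C3, C5 and back to C7. In this ring C7 still bears the methoxy-substituted benzene ring, C8 still has its two hydrogens, C3 still has its hydrogen, and C5 still bears the acetyl group. A bond's progress is the share made of its change in Wiberg bond order from end to end of the path; the energies, electronic, in the gas phase, at B3LYP-D3(BJ)/def2-SVP, count from the complex of the two partners. 3.5 kcal/mol up to the saddle point, -84.6 kcal/mol from end to end of the path. The saddle point has C7-C5 at 2.67 Å (bond order 0.11) and C8-C3 at 2.35 Å (bond order 0.25). At the saddle point the two forming bonds have come 16% of their way on the mean; its class, 46 steps computed alike, has a median of 16%, with eight of ten from 14% to 20%: this step lies inside that span. Cut in two at their median reaction energy, -91.5 kcal/mol, these steps part so: the more downhill half has its saddle points at a median of 16%, the other half at 17%: in this class the two halves do not part clearly; this step is of the less downhill half. Its class beside two others computed alike, in the order of their median reaction energies; each gives that median and the median of how far the bonds have come at the saddle points: this step's own class, 46 steps: -91.5 kcal/mol, 16%; 162 steps of the kind a [3,3]-sigmatropic rearrangement of an allylic cyanate or thiocyanate to an isocyanate or isothiocyanate: -29.8 kcal/mol, 38%; 508 steps of the kind a [1,5]-sigmatropic hydrogen shift: -3.4 kcal/mol, 49%.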